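Two bonds have to form in `Cl[C:2]#[N+:7][N-:6]c1ccccc1.Cl[C:8]#[CH:5]>>Cl[c:2]1[n:7][n:6](-c2ccccc2)[cH:5][c:8]1Cl`: C2-C8 and N6-C5. Nothing has to break as drawn. On the left, C2 carries a chlorine and is triple-bonded to N7, N7 is joined to N6, and N6 carries the phenyl group. In the second molecule, C8 carries the other chlorine and is triple-bonded to C5, which carries the hydrogen. The new ring holds C2, N7, N6, C5 and C8, with the phenyl group on N6 and a chlorine on each of C2 and C8.

As drawn, from left to right, this step is a 1,3-dipolar cycloaddition of a nitrile imine to an alkyne.

Where was the saddle point of this step located? It and the minima on both sides were optimised at B3LYP-D3(BJ)/def2-SVP, and every other level here is a single point on those geometries. At the saddle point the reacting atoms form a ring of five atoms.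

What does a change of level do to the barrier of this one saddle point? What follows is electronic energy at B3LYP-D3(BJ)/def2-SVP in the gas phase, with each barrier counted from the separated molecules, wherever nothing else is named. The first of the other levels differs from the geometry's own in its basis set alone. Going from B3LYP-D3(BJ)/def2-SVP to B3LYP-D3(BJ)/6-31G(d)//B3LYP-D3(BJ)/def2-SVP, in electronic energy in the gas phase, lowers the barrier, counted from the separated molecules, by 1.6 kcal/mol. The next two levels each carry another functional and another basis set. Going from B3LYP-D3(BJ)/def2-SVP to M06-2X/6-311+G(d,p)//B3LYP-D3(BJ)/def2-SVP, in electronic energy in the gas phase, raises the barrier, counted from the separated molecules, by 2.5 kcal/mol. Going from B3LYP-D3(BJ)/def2-SVP to ωB97M-V/def2-TZVP//B3LYP-D3(BJ)/def2-SVP, in electronic energy in the gas phase, raises the barrier, counted from the separated molecules, by 3.6 kcal/mol.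

How high, then, is the barrier itself at each level? The calculation puts the saddle point at a barrier of 3.0 kcal/mol above the separated molecules, in electronic energy at B3LYP-D3(BJ)/def2-SVP in the gas phase. The next level carries two numbers, with two different starting points. The same saddle point has a barrier of 1.4 kcal/mol above the separated molecules, in electronic energy at B3LYP-D3(BJ)/6-31G(d)//B3LYP-D3(BJ)/def2-SVP in the gas phase and a barrier of 5.8 kcal/mol above the complex of the two partners, in electronic energy at B3LYP-D3(BJ)/6-31G(d)//B3LYP-D3(BJ)/def2-SVP in the gas phase. One caution: in a basis of this size each partner borrows the other's basis functions once the two are close, which lowers the complex and the transition state by a few kcal/mol against the separated molecules (basis-set superposition). Two levels remain, each with a name of its own. Next stands a barrier of 5.5 kcal/mol above the separated molecules, in electronic energy at M06-2X/6-311+G(d,p)//B3LYP-D3(BJ)/def2-SVP in the gas phase. Then comes a barrier of 6.6 kcal/mol above the separated molecules, in electronic energy at ωB97M-V/def2-TZVP//B3LYP-D3(BJ)/def2-SVP in the gas phase.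

What separates the two sides of the drawn reaction, with the new ring closed? The calculation arrives at a reaction energy of -116.5 kcal/mol between the separate, relaxed molecules of the two sides, in electronic energy at B3LYP-D3(BJ)/def2-SVP in the gas phase. Next comes a reaction energy of -119.1 kcal/mol between the separate, relaxed molecules of the two sides, in electronic energy at B3LYP-D3(BJ)/6-31G(d)//B3LYP-D3(BJ)/def2-SVP in the gas phase. Beside it stands a reaction energy of -119.5 kcal/mol between the separate, relaxed molecules of the two sides, in electronic energy at M06-2X/6-311+G(d,p)//B3LYP-D3(BJ)/def2-SVP in the gas phase. The remaining level brings a reaction energy of -120.5 kcal/mol between the separate, relaxed molecules of the two sides, in electronic energy at ωB97M-V/def2-TZVP//B3LYP-D3(BJ)/def2-SVP in the gas phase.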